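For the substrate `c12c(n[c:9](c(c1)C(=O)NCc1nnn(Cc3ccc(C#N)cc3)c1)[Cl:5])ccc(OC)c2`, what does exchanging the pyrazolide `c1cn[n-:6]c1` for the pyrrolide `c1cc[n-:6]c1` do to the barrier and to the transition state? Each step is an attack by an anionic nucleophile on an aromatic carbon that carries a halogen.

The single change is one ring atom of the partner. Both partners are five-membered rings with a formal negative charge on N6. In the pyrazolide, one ring neighbour of N6 is a second nitrogen; in the pyrrolide, that position holds a carbon. The two reactions as drawn are `N(Cc1cn(nn1)Cc1ccc(C#N)cc1)C(c1cc2cc(ccc2n[c:9]1[Cl:5])OC)=O.c1c[n-:6]cc1>>[c:9]1(nc2c(cc1C(NCc1nnn(c1)Cc1ccc(C#N)cc1)=O)cc(cc2)OC)-[n:6]1cccc1.[Cl-:5]` and `c12cc(ccc2n[c:9]([Cl:5])c(c1)C(NCc1nnn(c1)Cc1ccc(C#N)cc1)=O)OC.c1cn[n-:6]c1>>c1(OC)ccc2n[c:9](c(C(=O)NCc3nnn(c3)Cc3ccc(C#N)cc3)cc2c1)-[n:6]1nccc1.[Cl-:5]`. In each, C9-N6 forms and C9-Cl5 breaks, and chloride is the second product. Of the reacting atoms, N6 belongs to the changed ring, while C9 and Cl5 belong to the substrate that the two reactions share.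

Three questions are open. How high is the barrier with each partner? How long are the two changing bonds at each transition state? What reaction energy does each partner give?

Barriers count from the complex of both partners, in gas-phase electronic energy, unless said otherwise. The geometries and energies come from OrbMol v2 (a neural network potential). Turning to the barrier, from the pyrazolide member to the pyrrolide member the barrier goes down by 5.6 kcal/mol, from 22.6 kcal/mol to 17.0 kcal/mol. A single initial conformer underlies the barrier.

Now the two transition states. The changed ring carries N6. The bond to ask about next is the new one, C9-N6. At this bond, C9-N6 at the transition state of the pyrrolide member, 1.92 Å, is longer than that bond at the transition state of the pyrazolide member, 1.87 Å.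

Cl5 sits on the shared substrate, at the other bond that changes. For the breaking bond, C9-Cl5 at the transition state of the pyrazolide member, 1.84 Å, and that bond at the transition state of the pyrrolide member, 1.83 Å, are about the same.

The remaining question concerns the two sides of the reaction. The reaction energy between the path's two minima, the products staying together as one complex for the pyrazolide member, -26.9 kcal/mol, is higher than that for the pyrrolide member, -37.9 kcal/mol. The potential stands in for ωB97M-V with def2-TZVPD. To agree with DFT on similar steps, the energy of the saddle point was lowered by three tenths of a kcal/mol.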